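`CCC(=O)[C:7]1=[CH:8][O:2][C:9]1(C)C>>CCC(=O)[C:7]([CH:8]=[O:2])=[C:9](C)C`

`CC(C)(C)O[C:7]1=[CH:8][O:2][C:9]1(C)C>>CC(C)(C)O[C:7]([CH:8]=[O:2])=[C:9](C)C`

As drawn, from left to right, either reaction is a four-electron ring opening of a 2H-oxete.

The propanoyl member and the tert-butoxy member share one four-membered ring of one oxygen and three carbons, with one double bond in it. Around this ring the atoms run C7, C8, O2, C9 and back to C7. C7 and C8 share the double bond, C8 carries a hydrogen and a single bond to O2, and C9 carries two methyl groups. The drawn change is the same in both reactions. O2-C9 breaks, and no new bond forms between atoms that were unconnected in the reactant. C8-C7 drops to a single bond, while O2-C8 and C7-C9 each rise to a double bond. The one group that differs stands on C7. In the propanoyl member, that group is bonded to C7 through its carbonyl carbon; in the tert-butoxy member, it is bonded through its oxygen. C7 is neither end of the breaking bond: it stands next to C9, the ring carbon that parts from O2. Each product is an open chain in which C8 and O2 are an aldehyde group on C7. The product of the propanoyl member also holds a ketone, and that of the tert-butoxy member an ether.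

Electronic energy and the gas phase apply to every barrier here; which barrier is the lower is said only for gaps over 1.0 kcal/mol; the energies at both levels rest on the geometries optimised at B3LYP-D3(BJ)/def2-SVP; both members' barriers are counted from the reactant at its lowest located minimum. The propanoyl member's barrier stands at 20.7 kcal/mol and the tert-butoxy member's at 27.8 kcal/mol at B3LYP/def2-SVP, a gap of 7.1 kcal/mol with the propanoyl member as the lower. The barriers at B3LYP-D3(BJ)/def2-SVP are 19.7 kcal/mol for the propanoyl member and 26.2 kcal/mol for the tert-butoxy member: the propanoyl member has the lower barrier, by 6.5 kcal/mol. The barriers move by -1.0 kcal/mol for the propanoyl member and by -1.6 kcal/mol for the tert-butoxy member between B3LYP/def2-SVP and B3LYP-D3(BJ)/def2-SVP; the gap between the two, counted as the tert-butoxy member's barrier less the propanoyl member's, changes from +7.1 kcal/mol to +6.5 kcal/mol, by 0.6 kcal/mol. For the 367 pairs counted in this class, which 263 reactions make up, a barrier's move has a median size of 0.5 kcal/mol, a gap's move one of 0.2 kcal/mol, and eight of ten gaps move by no more than 0.4 kcal/mol; of the 293 pairs whose gap is called at B3LYP/def2-SVP, the order at B3LYP-D3(BJ)/def2-SVP is the same in 289, the reverse in none and too close to call in 4; this pair is among those counted. Turning to a further pair of the class, the gap at B3LYP/def2-SVP stands for the gap at B3LYP-D3(BJ)/def2-SVP, give or take 0.4 kcal/mol in eight cases of ten; against a gap's 0.2 kcal/mol, a barrier's own median move is 0.5 kcal/mol: twice as much or more; how true either level is lies outside these numbers. For this pair the gap's move is 0.6 kcal/mol: beyond the 0.4 kcal/mol that covers eight cases of ten; the order of the two holds, with the propanoyl member the lower at B3LYP/def2-SVP as at B3LYP-D3(BJ)/def2-SVP.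

How often such an estimate holds was counted on some computed cases of the class; for further cases it may hold less often.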